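At the reactant end of the path stands `CC1(C)C(=O)O[C@H]1C#N`, a molecule that holds a ring of four atoms. The same atoms carry labels in the step as drawn, `C[C:8]1(C)[C:4](=O)[O:3][C@H:2]1C#N>>C[C:8](C)=[CH:2]C#N.O=[C:4]=[O:3]`. The step drawn here, read from left to right, is a loss of carbon dioxide from a beta-lactone ([2+2] cycloreversion to an alkene).

Walk round the ring by its labels. C2 is bonded to O3, O3 to C4, C4 to C8, and C8 back to C2. C2 carries the cyano group and one hydrogen. C8 carries two methyl groups and no hydrogen. C4 is the carbonyl carbon and holds a further oxygen outside the ring by a double bond, and O3 is the ring oxygen. The cyano group and both methyl groups lie outside the ring and stay on their carbons on the right-hand side of the drawing.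

On that right-hand side stand `C[C:8](C)=[CH:2]C#N` and `O=[C:4]=[O:3]`. Two bonds of the ring break: C8-C4 and C2-O3. The atoms C8 and C2 remain joined, and C8-C2 rises to a double bond. The atoms C4 and O3 leave as one unit, and O3-C4 rises to a double bond. The drawing leaves open what the changing bonds look like on the way, how high the path goes, and where the transition state lies.

To read the path, two conventions are needed. Energies are given in electronic energy at B3LYP-D3(BJ)/def2-SVP in the gas phase and a barrier is counted from the minimum at the reactant end of the path, unless something else is named. The bond orders are of Wiberg's kind, in the IAO basis.

Look at the two ring bonds on the climb: what lengths and bond orders do C8-C4 and C2-O3 have there? The point at 50% of the stretch of the path in which the bonds change has an electronic energy at B3LYP-D3(BJ)/def2-SVP in the gas phase of 38.6 kcal/mol above the minimum at the reactant end of the path, with 1.74 Å for C8-C4 (bond order 0.63), 2.09 Å for C2-O3 (0.32).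

How high does the path go above `CC1(C)C(=O)O[C@H]1C#N`? The calculation finds a barrier that comes to 39.4 kcal/mol in electronic energy above the minimum at the reactant end of the path at B3LYP-D3(BJ)/def2-SVP in the gas phase. Beside it stands a barrier that comes to 46.8 kcal/mol in electronic energy above the minimum at the reactant end of the path at ωB97M-V/def2-TZVP//B3LYP-D3(BJ)/def2-SVP in the gas phase.

Where does the transition state lie between the two ends of the path? Early or late is judged here by the bond orders: on average the two breaking bonds have come 58% of their way at the transition state (early under 40%, late over 60%), which makes it central; the place on the way, in per cent of the stretch, is a second measure. Along the path the bonds change in one stage.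

Beyond the transition state the eye stays on the same atoms. What do C8-C4 and C2-O3 come to there? The point at 78% of the stretch of the path in which the bonds change has an electronic energy at B3LYP-D3(BJ)/def2-SVP in the gas phase of 26.4 kcal/mol above the minimum at the reactant end of the path, with 2.00 Å for C8-C4 (bond order 0.21), 2.23 Å for C2-O3 (0.04).

The point at 78% of that stretch is not the path's end: its energy stands 50.9 kcal/mol above the minimum at the product end of the path. The step as a whole has a reaction energy of -24.5 kcal/mol in electronic energy between the minima at the two ends of the path at B3LYP-D3(BJ)/def2-SVP in the gas phase.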